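In `CC(=O)[C:7]#[N+:5][O-:3].CC(C)[C:8]#[CH:1]>>CC(=O)[c:7]1[n:5][o:3][c:8](C(C)C)[cH:1]1` the bonds to be made are C7-C1 and O3-C8, and the drawn structures mark no bond as broken outright.

As drawn, from left to right, this step is a 1,3-dipolar cycloaddition of a nitrile oxide to an alkyne.

The nitrile oxide `CC(=O)[C:7]#[N+:5][O-:3]` contributes three of the reacting atoms in a row: C7, N5 and O3. C7 is joined to N5 by a triple bond and N5 to O3 by a single bond; as drawn, N5 carries a positive formal charge and O3 a negative one. C7 bears an acetyl group: the carbonyl carbon of that group is bonded directly to C7, and it carries the carbonyl oxygen and a methyl group. N5 and O3 bear no substituent. The alkyne `CC(C)[C:8]#[CH:1]` contributes the other two reacting atoms, C8 and C1, joined by a triple bond. C1 is the terminal carbon and bears one hydrogen. C8 bears an isopropyl group, attached through its methine carbon, which carries two methyl groups.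

The pairing as drawn is specific: C7, the carbon with the acetyl group, is joined to C1, the carbon with the hydrogen, and O3 is joined to C8, the carbon with the isopropyl group. Each new bond links an end of the three-atom chain to an end of the alkyne, so a ring closes. The product `CC(=O)[c:7]1[n:5][o:3][c:8](C(C)C)[cH:1]1` holds a ring of five atoms, in the sequence C7, N5, O3, C8, C1, and it carries no formal charges. N5 and O3 remain neighbours there, and N5-O3 stands on both sides as drawn, so the drawing alone says nothing of that bond. C7-N5 and C1-C8, each drawn as a triple bond in the reactants, are ring bonds in the product. In that ring C7 keeps its acetyl group and has N5 and C1 as neighbours; C8 keeps its isopropyl group and has O3 and C1 as neighbours; C1 keeps its hydrogen and stands between C7 and C8. The drawings fix the connectivity at the two ends of the step and give no distance or bond order for the point between them. At the saddle point the reacting atoms form a ring of five atoms.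

At B3LYP-D3(BJ)/def2-SVP in the gas phase: electronic energies, counted from the complex of the two partners; a bond's progress is the share made of its change in Wiberg bond order between the path's two ends. The step has a barrier of 10.9 kcal/mol and a reaction energy of -79.6 kcal/mol. At the saddle point C7-C1 measures 2.14 Å (bond order 0.26) and O3-C8 measures 2.78 Å (bond order 0.12). 16%: so far, on the mean, the two forming bonds have come at the saddle point; over 118 steps of the class, computed alike, the median is 18%, and the middle eight tenths run from 16% to 20%: this step lies at the lower edge of that span, within a point of its end. Halved at the median of their reaction energies, -76.2 kcal/mol, these steps show a median of 17% at the saddle points of the more downhill half and of 19% in the other half: in this class the bonds have come less far at the saddle points of the more downhill steps; this step is of the more downhill half. Three classes computed alike, in the order of their median reaction energies, each with that median and with the median of how far the bonds have come at its saddle points: this step's own class, 118 steps: -76.2 kcal/mol, 18%; 36 steps of the kind a transfer of two hydrogens from an amine borane to an imine: -19.1 kcal/mol, 38%; 74 steps of the kind a loss of dinitrogen from a 2,5-disubstituted tetrazole to a nitrile imine: +20.4 kcal/mol, 68%. On a next step of this step's class allow for 2 points to either side of the class's median: eight of ten or more of its steps lie within that; less far the more downhill that next step is.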